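`C/[N:6]=[C:7](\[NH2:5])[NH:2][C:8](=O)O`

Let us start with the ring of four atoms in which the bonds change: N5, C7, N2 and C8. That ring is the ring of the reacting atoms at the saddle point, and we can trace it on the drawn reactant `C/[N:6]=[C:7](\[NH2:5])[NH:2][C:8](=O)O`. C7 sits in the middle, bonded to the amino nitrogen N5, to the methyl-bearing N6 and to N2. N2 in turn carries the carboxyl carbon C8.

Now we read the products, `C[N:6]=[C:7]=[NH:2]` and `O=[C:8](O)[NH2:5]`. The carboxyl carbon has changed its nitrogen. C8-N5 forms. N2-C8 breaks. C7-N5 breaks as well, and the amino group leaves C7 with the carboxyl group attached to it. N2-C7 rises to a double bond in the fragment that keeps the methyl group.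

So one new bond is made and two are given up, all inside that ring. The whole step written out is `C/[N:6]=[C:7](\[NH2:5])[NH:2][C:8](=O)O>>C[N:6]=[C:7]=[NH:2].O=[C:8](O)[NH2:5]`.

What do we want to know at the board today? How high is the saddle point above the reactant minimum? And how much does that number move when we keep the optimised structures and change only the level at which their energies are evaluated? What does the dispersion term alone do to it?

We need a convention here, and ours is this: the level is B3LYP-D3(BJ)/def2-SVP in the gas phase and the energies are given in electronic energy, unless something else is named; a barrier is counted from the minimum at the reactant end of the path.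

We take the shifts, and we begin with the dispersion term. For this saddle point, at B3LYP-D3(BJ)/def2-SVP, in electronic energy, the D3(BJ) dispersion term moves the barrier, counted from the minimum at the reactant end of the path, by 0.4 kcal/mol, which counts as about the same.

Then we turn to the other level we have, and here going from B3LYP-D3(BJ)/def2-SVP to ωB97M-V/def2-TZVP//B3LYP-D3(BJ)/def2-SVP, in electronic energy in the gas phase, moves the barrier, counted from the minimum at the reactant end of the path, by 0.1 kcal/mol, which counts as about the same.

Now the barriers themselves, in the same order of levels. The calculation finds that the barrier in electronic energy above the minimum at the reactant end of the path in the gas phase, always with the saddle point and the minima on both sides as optimised at B3LYP-D3(BJ)/def2-SVP, comes to 63.1 kcal/mol at B3LYP-D3(BJ)/def2-SVP, 63.5 kcal/mol at B3LYP/def2-SVP and 63.0 kcal/mol at ωB97M-V/def2-TZVP.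

The reaction energies are a separate matter. With the geometry's own level we get a reaction energy in electronic energy between the minima at the two ends of the path at B3LYP-D3(BJ)/def2-SVP in the gas phase that comes to 10.8 kcal/mol.

Taking the dispersion term away leaves a reaction energy in electronic energy between the minima at the two ends of the path at B3LYP/def2-SVP//B3LYP-D3(BJ)/def2-SVP in the gas phase that comes to 8.3 kcal/mol.

For the remaining level the computed value is a reaction energy in electronic energy between the minima at the two ends of the path at ωB97M-V/def2-TZVP//B3LYP-D3(BJ)/def2-SVP in the gas phase that comes to 12.1 kcal/mol.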